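What gap lies between this step's barriers from two kinds of calculation, and what should I allow for on a next step of the same class?

Take the groups on the reacting atoms as drawn in `C[N:9]=[N+:4]=[N-:1].CC(=O)O[CH:2]=[C:5](C)C>>CC(=O)O[C@@H:2]1[N:9](C)[N:4]=[N:1][C:5]1(C)C`: a methyl group sits on N9 of the azide, an acetoxy group and one hydrogen sit on C2 of the alkene, and two methyl groups sit on C5. The step drawn here, read from left to right, is a 1,3-dipolar cycloaddition of an azide to an alkene.

The azide is a chain of three nitrogen atoms. N9 is double-bonded to N4, N4 bears the formal positive charge and is double-bonded to N1, and N1, the terminal atom, bears the formal negative charge. The alkene has one carbon-carbon double bond, C2-C5, and its two ends differ as drawn: C2 carries oxygen and hydrogen, while C5 carries two carbon groups. The oxygen on C2 belongs to an ester group, and the bonds of that group stay as they are.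

Two bonds form, and each joins an end of the azide chain to an end of the alkene. N9-C2 forms between the nitrogen with the methyl group and the carbon with the oxygen. N1-C5 forms between the terminal nitrogen and the carbon with the two methyl groups. C2-C5 drops to a single bond, and N9-N4 drops to a single bond. N4 and N1 are drawn doubly bonded on both sides of the arrow.

New in the product is a five-membered ring of C2, N9, N4, N1 and C5, drawn free of formal charges. C2 keeps its acetoxy group and hydrogen, C5 its two methyl groups, and N9 its methyl group.

Both barriers are electronic energies in the gas phase, counted from the separated molecules, on geometries from B3LYP-D3(BJ)/def2-SVP. +4.8 kcal/mol: by so much this step's barrier moves from B3LYP-D3(BJ)/def2-SVP, 13.7 kcal/mol, to B3LYP-D3(BJ)/def2-TZVP, 18.5 kcal/mol. Eight of ten of the 443 steps of its class computed alike show a move between +3.4 kcal/mol and +5.3 kcal/mol, with a median of +4.2 kcal/mol: this step lies inside that span. For a next step of this class computed alike: add the class's median to the barrier at B3LYP-D3(BJ)/def2-SVP and allow for 1.1 kcal/mol: so near the sum came to the barrier at B3LYP-D3(BJ)/def2-TZVP in eight of ten or more of these steps. Tried on this step: 17.9 kcal/mol expected, 18.5 kcal/mol found at B3LYP-D3(BJ)/def2-TZVP: off by 0.6 kcal/mol, inside the allowance.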